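Notes for later, starting from the drawing of `C[C:7]([CH3:5])=[CH:9][N-:6][N+:8]#[C:4]C1OCCO1>>C[C:7](=[CH2:5])/[CH:9]=[N:6]\[N:8]=[CH:4]\C1OCCO1`. C4, the nitrile carbon, bears no hydrogen on the left and carries a dioxolane ring, a five-membered ring with two oxygens, bonded through the ring carbon between those oxygens. C5 is a methyl carbon, and next to it sits C7, which carries a second methyl group.

The step drawn here, read from left to right, is a [1,6] shift of hydrogen from a methyl group, cis to the dipole on the far carbon of the vinyl group, to the nitrile carbon of an N-vinyl nitrile imine, giving an azine. This shift is one of two rival steps of this nitrile imine, and this calculation does not show it to beat the other, ring closure to a 4H-pyrazole.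

One molecule stands on each side, and the two are isomers. The left one has two formal charges, minus on N6 and plus on N8, with N8-C4 drawn as a triple bond. The right one is an open-chain azine carrying a methylene end at C5 and a single hydrogen at C4. Counting along the chain from C5 to C4 gives six atoms: C5, C7, C9, N6, N8, C4. H5 is the hydrogen that changes carbon: H5-C5 breaks and H5-C4 forms in the same step. C5-C7 rises to a double bond, C7-C9 drops to a single bond, and C9-N6 rises to a double bond. N8-C4 is drawn double on the right. The formal charges on N6 and N8 are gone from the right-hand structure.

For both reaction energies the reactant side's energy is taken off the product side's: a difference between the reactant and the product, each at its lowest located minimum; the class is one in which one molecule becomes another; the level is B3LYP-D3(BJ)/def2-SVP in the gas phase, for geometries and harmonic frequencies too. This step's reaction energy is -18.3 kcal/mol in electronic energy and -17.6 kcal/mol with zero-point energy: a correction of +0.7 kcal/mol. Every vibration keeps some energy even at absolute zero, its zero-point energy, and the correction is the change of that energy; the number of molecules stays the same, so no free motion is traded for vibration: the correction comes from vibrations that have grown stiffer or softer. For the 17,607 computed steps of whatever class in which one molecule becomes another, the largest with 26 non-hydrogen atoms, the corrections have their median at 0.0 kcal/mol; -0.9 kcal/mol to +1.9 kcal/mol holds four in five; so the rule by the count of molecules reads, for a step of no known class: its electronic reaction energy unchanged, with 1.9 kcal/mol as the margin. For the 99 steps counted in this class alone the correction has a median of +0.7 kcal/mol and spans +0.3 kcal/mol to +1.0 kcal/mol in four cases of five; this step's own correction lies inside that range. The reaction energy with zero-point energy of a further step of this class is estimated as its electronic reaction energy plus 0.7 kcal/mol, the margin being 0.4 kcal/mol (how far that range reaches from its median: at least four in five of the counted steps stay within that margin); what the margin covers is the correction's spread, not the error of a reaction energy; this class's margin exceeds half of its median correction (0.4 kcal/mol against 0.7 kcal/mol): four in five counted steps are corrected the same way, by anything from +0.3 kcal/mol to +1.0 kcal/mol, so the class's rule gives the sign rather than the amount. Worked on this step, the rule by the count of molecules keeps -18.3 kcal/mol; the calculation has -17.6 kcal/mol; the two lie 0.7 kcal/mol apart, inside the count's margin of 1.9 kcal/mol. The class's rule on this step: -18.3 kcal/mol plus 0.7 kcal/mol gives -17.6 kcal/mol, which is the computed value to the tenth; on this step the class's rule is the closer of the two.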